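Let us begin with what we can read off the drawings. The furan `CO[c:9]1[cH:5][cH:3]o[cH:8]1` carries a methoxy group on C9, and hydrogens on C3, C5 and C8, with the ring oxygen between C3 and C8. The aldehyde `FC[CH:7]=[O:1]` has its carbonyl in C7 and O1, and a fluorine on the methylene bonded to C7. The second aldehyde, `c1coc(C[CH:7]=[O:1])c1`, has a 2-furyl ring on that same methylene. Everything else stays as it was.

Drawn whole, the fluoro member is `CO[c:9]1[cH:5][cH:3]o[cH:8]1.FC[CH:7]=[O:1]>>CO[C:9]1=[CH:5][C@@H:3]2O[C@H:8]1[O:1][C@H:7]2CF`. Two bonds form here, C3-C7 and C8-O1. C5-C9 rises to a double bond, and C7-O1 drops to a single bond. We follow the exo path, and the reacting atoms make a ring of six atoms at its transition state. So the group we vary sits on neither of the carbonyl atoms, but one atom out from C7, which gains a bond.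

What might such a change do? The forecaster pictured the furan as an electron-rich diene and the carbonyl as the partner that would take up its electrons. It reasoned that fluorine would pull electron density from C7 and would make that carbon more electrophilic. The forecaster judged that the methylene would cut the furan ring off from the carbonyl, and that the ring would act as a weak donor. It expected some dispersive contact with the diene to give back part of that difference. The forecaster concluded that the fluoro member would have the lower barrier, and it also guessed a size for the gap.

Energies are given in electronic energy at ωB97M-V/def2-TZVP//B3LYP-D3(BJ)/def2-SVP in the gas phase and a barrier is counted from the separated molecules, unless something else is named. The blind forecast that the fluoro member would have the lower barrier holds: the barrier in electronic energy above the separated molecules at ωB97M-V/def2-TZVP//B3LYP-D3(BJ)/def2-SVP in the gas phase for the fluoro member, 20.9 kcal/mol, is lower than that for the 2-furyl member, 22.7 kcal/mol. On the size of the gap, the blind forecast of 2.0 kcal/mol for the gap by which the fluoro member would lie below the other, both barriers taken in electronic energy above the separated molecules at ωB97M-V/def2-TZVP//B3LYP-D3(BJ)/def2-SVP in the gas phase, came out 0.2 kcal/mol too large, which counts as a hit. Written as one difference on the board, the barrier in electronic energy above the separated molecules at ωB97M-V/def2-TZVP//B3LYP-D3(BJ)/def2-SVP in the gas phase of the 2-furyl member lies 1.8 kcal/mol above that of the fluoro member.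

Now we turn to the transition states. We ask about C3-C7 to begin with, the new bond at the carbon next to the varied methylene. Then comes C8-O1, the other new bond. By bond order is meant the Wiberg bond order in the IAO basis, at B3LYP-D3(BJ)/def2-SVP. The two members are about the same in the C3-C7 distance, the C8-O1 distance, the share of its change in bond order that C3-C7 has made and the share of its change in bond order that C8-O1 has made, all at the transition state. Within each member we can still compare the two bonds: C3-C7 is further along than C8-O1 at the transition state of the fluoro member, and at the transition state of the 2-furyl member, C3-C7 is further along than C8-O1.

Where on the path do these saddle points stand? The transition state is central in both members.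

And where does the step end? The reaction energy in electronic energy between the separate, relaxed molecules of the two sides at ωB97M-V/def2-TZVP//B3LYP-D3(BJ)/def2-SVP in the gas phase for the fluoro member, -7.5 kcal/mol, is lower than that for the 2-furyl member, -6.3 kcal/mol.

One more pair of numbers goes on the board, from the level of the geometries. The barrier in electronic energy above the separated molecules at B3LYP-D3(BJ)/def2-SVP in the gas phase for the fluoro member, 18.1 kcal/mol, is lower than that for the 2-furyl member, 21.4 kcal/mol.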